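Which carbon of allyl cyanide ends up on sulfur when it meets a nitrile sulfide, and how far can we reason that out from the drawings?

Let us begin with the drawings and see what stands on each reacting atom. The first partner is the nitrile sulfide `CCC[C:3]#[N+:5][S-:6]`. Its C3 carries the propyl chain, N5 sits in the middle of the three-atom unit, and S6 at the other end carries nothing at all. The second partner is `N#CC[CH:2]=[CH2:4]`, where C2 carries the cyanomethyl group and C4 is a bare methylene end.

Two bonds must form, and there are two ways of pairing the ends. On the path named substituted carbon at carbon, C3-C2 forms and S6-C4 forms: `CCC[C:3]#[N+:5][S-:6].N#CC[CH:2]=[CH2:4]>>CCC[C:3]1=[N:5][S:6][CH2:4][C@H:2]1CC#N`. On the path named substituted carbon at sulfur, C3-C4 forms and S6-C2 forms: `CCC[C:3]#[N+:5][S-:6].N#CC[CH:2]=[CH2:4]>>CCC[C:3]1=[N:5][S:6][C@H:2](CC#N)[CH2:4]1`. Either pairing gives a five-membered ring with sulfur bonded to nitrogen. The two products differ in where the cyanomethyl group stands: on the ring carbon next to the carbon bearing the propyl chain, or on the ring carbon next to sulfur.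

What might one expect before any calculation? Let us follow a forecaster who saw only the structures. The forecaster reasoned that sulfur would be the larger, more weakly bound end of the dipole and that its new bond would form loosely. It reasoned that the carbon-carbon bond would be the demanding one. The forecaster thought that the bare methylene carbon should take that bond and that the propyl chain would then stay away from the cyanomethyl group. The forecaster judged that putting the substituted carbon against sulfur would cost little. It also argued that the cyanomethyl group would polarize the alkene and that the terminal carbon would be the better partner for the carbon end of the dipole. The forecaster expected that the substituted carbon at sulfur path would have the lower barrier, and it guessed a size for the gap.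

Energies are given in electronic energy at ωB97M-V/def2-TZVP//B3LYP-D3(BJ)/def2-SVP in the gas phase, unless something else is named, and a barrier is counted from the separated molecules. On the ranking of the two paths, the blind forecast that the substituted carbon at sulfur path would have the lower barrier holds: the barrier in electronic energy above the separated molecules at ωB97M-V/def2-TZVP//B3LYP-D3(BJ)/def2-SVP in the gas phase on the substituted carbon at carbon path, 9.0 kcal/mol, is higher than that on the substituted carbon at sulfur path, 7.4 kcal/mol. The blind forecast of 2.0 kcal/mol for the gap by which the substituted carbon at sulfur path would lie below the other, both barriers taken in electronic energy above the separated molecules at ωB97M-V/def2-TZVP//B3LYP-D3(BJ)/def2-SVP in the gas phase, came out 0.4 kcal/mol too large, which counts as a hit.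

Now let us follow each path to its transition state, where the lengths of the forming bonds come in. Bond orders are Wiberg bond orders in the IAO basis and charges are IAO charges, at B3LYP-D3(BJ)/def2-SVP. Take the path with carbon meeting the substituted carbon: the optimised structure has lengths of 2.26 Å for C3-C2 and 2.65 Å for S6-C4 at the transition state of the substituted carbon at carbon path. As for progress on that path, S6-C4 and C3-C2 are about equally far along at the transition state of the substituted carbon at carbon path. Its rival shows lengths of 2.20 Å for C3-C4 and 2.74 Å for S6-C2 at the transition state of the substituted carbon at sulfur path. The transition state is early in both paths.

Back at the fork, the barrier in electronic energy above the separated molecules at ωB97M-V/def2-TZVP//B3LYP-D3(BJ)/def2-SVP in the gas phase of the substituted carbon at sulfur path lies 1.6 kcal/mol below that of the substituted carbon at carbon path. The substituted carbon at sulfur path is favoured over the substituted carbon at carbon path, of the paths computed.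

What sets the two saddle points apart? Look at the atoms one at a time, and take sulfur to start with: the charge on S6 at the transition state of the substituted carbon at sulfur path, -0.01 e, is more negative than that at the transition state of the substituted carbon at carbon path, 0.02 e. The two alkene carbons come next, and here the calculation has a charge of -0.17 e on C2 at the transition state of the substituted carbon at carbon path and a charge of -0.28 e on C4. On the rival path the same two atoms show a charge of -0.12 e on C2 at the transition state of the substituted carbon at sulfur path and a charge of -0.32 e on C4.

Now turn to the products at the end of each path. The reaction energy in electronic energy between the separate, relaxed molecules of the two sides at ωB97M-V/def2-TZVP//B3LYP-D3(BJ)/def2-SVP in the gas phase on the substituted carbon at sulfur path, -51.7 kcal/mol, is lower than that on the substituted carbon at carbon path, -49.7 kcal/mol.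

There is one more pair of barriers to set beside those you have met: the barrier in electronic energy above the separated molecules at B3LYP-D3(BJ)/def2-SVP in the gas phase on the substituted carbon at sulfur path, 1.7 kcal/mol, is lower than that on the substituted carbon at carbon path, 3.8 kcal/mol.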